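In `NC(=O)[C@@H:7]1[O:3][CH2:5]1` a three-membered ring joins C7, O3 and C5. C7 carries the hydrogen H7 and the primary amide group, and C5 is a methylene carbon bonded to O3. The product `NC([O-])=[C:7]=[O+:3][CH3:5]` is drawn with a methyl group on a positively charged O3, a cumulated chain through C7, and the negative charge on the former carbonyl oxygen. To get there, C7-C5 breaks, C7-H7 breaks and C5-H7 forms, while C7-O3 and the bond from C7 to the amide carbon rise to double bonds and the carbonyl bond drops to a single bond. The three reacting atoms C7, H7 and C5 form a ring of three atoms at the saddle point.

What would one expect from the structures alone? The forecaster reasoned that a carbon-carbon sigma bond has to be given up while the hydrogen passes through a bridging position, and it reasoned that such a step should be costly. The forecaster thought that the amide group and the ring oxygen would help to take up the developing charges, but it thought that this help could not make the step easy. The forecaster argued that C7-C5 should stretch first, since a growing electron deficiency at C5 was thought to pull H7 across. The hydrogen was therefore expected to remain close to C7 while the ring bond was expected to be the one further along.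

How does the transition state look at this level? The optimized geometry has 1.17 Å for C5-H7 and 1.58 Å for C7-H7 and 1.87 Å for C7-C5 at the transition state. On the ring bond, the forecast of 2.15 Å for C7-C5 came out 0.28 Å too long. On the bond that releases the hydrogen, the forecast of 1.35 Å for C7-H7 came out 0.23 Å too short. The question of how far each bond has come needs a definition: the charges are IAO charges and the bond orders are of Wiberg's kind, in the IAO basis, at B3LYP-D3(BJ)/def2-SVP. By this measure C7-C5 has made 67% of its change in bond order at the transition state, and C7-H7 has made 78% of its change in bond order. For the new bond, C5-H7 has made 72% of its change in bond order, and C5-H7 and C7-C5 are about equally far along at the transition state. On the comparison of the two breaking bonds, the blind forecast that C7-C5 would be further along than C7-H7 at the transition state has the numbers leaning against it: they put C7-H7 ahead, though not by enough on every measure for a firm call. As for the place of the saddle point between the two minima, this is a late transition state.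

How high is the climb? For the energies, the level is ωB97M-V/def2-TZVP//B3LYP-D3(BJ)/def2-SVP in the gas phase and the energies are given in electronic energy, unless something else is named; a barrier is counted from the minimum at the reactant end of the path. The calculation gives a barrier of 79.3 kcal/mol, and the step ends with a reaction energy of 46.1 kcal/mol between the minima at the two ends of the path at ωB97M-V/def2-TZVP. On the height, the blind forecast of 62.0 kcal/mol for the barrier at ωB97M-V/def2-TZVP came out 17.3 kcal/mol too low.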